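`Cl[C:3]#[N+:1][O-:5].C[C:7]1=[CH:6]CCC1=O>>C[C@:7]12C(=O)CC[C@H:6]1[O:5][N:1]=[C:3]2Cl`

`Cl[C:3]#[N+:1][O-:5].CO[C:7]1=[CH:6]CCC1=O>>CO[C@:7]12C(=O)CC[C@H:6]1[O:5][N:1]=[C:3]2Cl`

Read from left to right, both reactions drawn here are of one class: each is a 1,3-dipolar cycloaddition of a nitrile oxide to an alkene.

One group separates the two structures: on C7 the methyl member carries a methyl group, and the methoxy member carries a methoxy group, joined through its oxygen. Everything else in the drawings is shared. The alkene partner in each case is a five-membered carbocycle, a ring ketone whose carbon-carbon double bond is C7-C6; C7 stands next to the carbonyl carbon, while C6 bears one hydrogen and is joined to a ring methylene. The other partner is the same in both reactions: a nitrile oxide with chlorine on C3, drawn with a triple bond C3-N1, a positive charge on N1 and a negative charge on O5. Two bonds form in each reaction, C3-C7 and O5-C6. C7-C6 drops to a single bond, and C3-N1 stands as a double bond in the product. The changed group thus sits on a reacting atom itself. Each product is a bicycle: the carbocycle, its ketone intact, shares C7-C6 with a new five-membered ring of C6, O5, N1, C3 and C7, and chlorine remains on C3.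

Every barrier below is an electronic energy at B3LYP-D3(BJ)/def2-SVP; the energies in both media rest on the geometries optimised in the gas phase; which barrier is the lower is said only for gaps over 1.0 kcal/mol; the two barriers have the same kind of zero: the separated molecules.

For the methyl member the barrier in the gas phase is 3.7 kcal/mol, for the methoxy member it is 5.9 kcal/mol, a gap of 2.2 kcal/mol with the methyl member as the lower.

In a conductor-like polarizable continuum model of acetonitrile, the methyl member has a barrier of 5.8 kcal/mol and the methoxy member one of 8.1 kcal/mol, a gap of 2.3 kcal/mol with the methyl member as the lower.

Between the gas phase and the conductor-like model of acetonitrile the two barriers move by +2.1 kcal/mol (the methyl member) and +2.2 kcal/mol (the methoxy member): the gap (the methoxy member's barrier less the methyl member's) goes from +2.2 kcal/mol to +2.3 kcal/mol and so moves by 0.1 kcal/mol.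

Across 781 counted pairs of 884 reactions in this class, barriers move by 1.6 kcal/mol in the median, gaps by 0.3 kcal/mol, each taken without its sign; in eight of ten pairs the gap moves by 0.7 kcal/mol at most; of the 445 pairs whose gap is called in the gas phase, the order in the conductor-like model of acetonitrile is the same in 388, the reverse in 1 and too close to call in 56; this pair is among those counted.

As for a further pair of this class, take the gap in the gas phase as the estimate of the gap in the conductor-like model of acetonitrile, usually to within 0.7 kcal/mol; against a gap's 0.3 kcal/mol, a barrier's own median move is 1.6 kcal/mol: twice as much or more; the 0.7 kcal/mol comes from the spread of the gaps' moves and says nothing of the error of the continuum model.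

This pair's gap moves by 0.1 kcal/mol, within the allowance of 0.7 kcal/mol; the order of the two holds, with the methyl member the lower in the gas phase as in the conductor-like model of acetonitrile.

How often such an estimate holds was counted on some computed cases of the class; for further cases it may hold less often.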